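`[H]/N=C1/C[NH:3][C:8](=O)[N:9]=[C:6]1C`

The bonds to be made and broken sit at N3 in `[H]/N=C1/C[NH:3][C:8](=O)[N:9]=[C:6]1C>>[H]/N=C1/C[NH:3][C:6]1(C)[N:9]=[C:8]=O`: N3-C6 has to be made and N3-C8 has to be broken. The steps of one class all share one pattern of changing bonds between the same elements; in this step a carbon-nitrogen bond forms, a carbon-nitrogen bond breaks, a carbon-nitrogen single bond becomes a double bond and a carbon-nitrogen double bond becomes a single bond; the members are steps that start from one molecule, taken from a public data set and computed anew. In the steps of one class the same bonds change and the same ones share an atom; the members have at most 10 non-hydrogen atoms.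

The reactant is a ring of six atoms with two nitrogens in it, N3 and N9. N3 carries one hydrogen and stands between a ring methylene group and C8. C8 is a carbonyl carbon, bonded to N3 and N9 and double-bonded to its oxygen. N9 is joined to C6 by a ring double bond. C6 carries a methyl group and is bonded to a ring carbon bearing an exocyclic imine group, and that imine carbon closes the ring through the methylene group. The reacting atoms are N3, C6, N9 and C8, and at the saddle point they form a ring of four atoms. C6-N9 drops to a single bond, and C8-N9 rises to a double bond. The product has a new ring of four atoms: N3, C6, the imine carbon and the methylene carbon. C6 now bears the methyl group, N3, N9 and the imine carbon, N3 keeps its hydrogen, and N9 and C8 make up an isocyanate group on C6.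

Both barriers are electronic energies in the gas phase, counted from the minimum at the reactant end of the path, on geometries from B3LYP-D3(BJ)/def2-SVP. This step's barrier reads 56.4 kcal/mol at B3LYP-D3(BJ)/def2-SVP and 53.6 kcal/mol at ωB97M-V/def2-TZVP, a move by -2.8 kcal/mol. Of its class 116 steps are computed alike: for them that move has a median of -1.3 kcal/mol, and eight of ten lie between -3.4 kcal/mol and +0.4 kcal/mol: this step lies inside that span. The class's median move, -1.3 kcal/mol, is smaller than the allowance, so it is the allowance that counts; what carries over to a next step computed alike is the barrier at B3LYP-D3(BJ)/def2-SVP plus the class's median, with an allowance of 2.1 kcal/mol, as an estimate of the barrier at ωB97M-V/def2-TZVP: it held in eight of ten or more of these steps. Taken as it is, this step's barrier at B3LYP-D3(BJ)/def2-SVP misses the one at ωB97M-V/def2-TZVP by 2.8 kcal/mol; the sum with the median, 55.1 kcal/mol, is 1.5 kcal/mol off, within the allowance. This step is itself among the 116 steps counted.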